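`C=[C:4](C)[N:3](N)[C:5](O)=[O:9]`

Start with what is drawn. N3 carries an amino group and is bonded to both C4 and C5. C4 carries a methyl group and a methylene end. C5 carries a hydroxyl group and the doubly bonded O9. The reaction as drawn is `C=[C:4](C)[N:3](N)[C:5](O)=[O:9]>>C=[C:4](C)[O:9]/[C:5](O)=[N:3]/N`. C4 leaves N3 and ends up on O9. C4-O9 forms and N3-C4 breaks, while N3-C5 rises to a double bond and C5-O9 drops to a single bond. The amino group, the hydroxyl group, the methyl group and the methylene end stay where they are. The reacting atoms C4, N3, C5 and O9 form a ring of four atoms at the transition state.

From these structures one would expect such a shift to be strongly disfavoured. The forecaster reasoned that C4 could not overlap well with both partners at once. The forecaster assumed that the amino and hydroxyl groups would be spectators and could open no easier path. The forecaster expected N3-C4 to change before C4-O9, since O9 should be a poor nucleophile while still engaged in its double bond to C5. The shift should run as one continuous motion, with no intermediate on the way. The transition state should sit near the middle of the path, since the two isomers should be comparable in stability.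

None of that is evidence yet. First, the convention: unless something else is named, an energy here is an electronic energy at B3LYP-D3(BJ)/def2-SVP in the gas phase, and a barrier is counted from the minimum at the reactant end of the path. By bond order is meant the Wiberg bond order in the IAO basis, by charge the IAO charge.

How do C4-O9 and N3-C4 stand on the climb? At 24% of the stretch of the path in which the bonds change the electronic energy at B3LYP-D3(BJ)/def2-SVP in the gas phase is 38.5 kcal/mol above the minimum at the reactant end of the path, with C4-O9 at 2.21 Å (bond order 0.05), N3-C4 at 1.67 Å (0.83).

How high is the saddle point that C4 must pass on its way from N3 to O9? The calculation gives a 71.5 kcal/mol barrier in electronic energy above the minimum at the reactant end of the path at B3LYP-D3(BJ)/def2-SVP in the gas phase. Beside it stands a 70.0 kcal/mol barrier in electronic energy above the minimum at the reactant end of the path at ωB97M-V/def2-TZVP//B3LYP-D3(BJ)/def2-SVP in the gas phase. On the height: the blind forecast of 50.0 kcal/mol for the barrier in electronic energy above the minimum at the reactant end of the path at B3LYP-D3(BJ)/def2-SVP in the gas phase was 21.5 kcal/mol too low.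

Where does the transition state lie? The transition state comes at 61% of the stretch of the path in which the bonds change. The blind forecast that the transition state would be central holds: judged by how far the bond changes have come, the transition state is central.

Where along the path does each of N3-C4 and C4-O9 reach its midpoint? N3-C4 is half changed at 54% of the stretch of the path in which the bonds change, and C4-O9 is half changed at 62% of that stretch. As for the sequence, the blind forecast that N3-C4 would change before C4-O9 along the path has the numbers leaning in its favour: they put N3-C4 ahead, though not by enough on every measure for a firm call.

Does anything split the path into parts? The forecast that the path would run in one stage holds: the path runs in one stage.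

What do C4-O9 and N3-C4 show beyond the saddle point? At 74% of the stretch of the path in which the bonds change the electronic energy at B3LYP-D3(BJ)/def2-SVP in the gas phase is 66.2 kcal/mol above the minimum at the reactant end of the path, with C4-O9 at 1.69 Å (bond order 0.68), N3-C4 at 2.06 Å (0.22). The point at 74% of that stretch is not the path's end: its energy stands 39.9 kcal/mol above the minimum at the product end of the path. The calculation finds a 26.3 kcal/mol reaction energy in electronic energy between the minima at the two ends of the path at B3LYP-D3(BJ)/def2-SVP in the gas phase. At this level the two isomers lie further apart in stability than the forecaster expected, with the product the less stable.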